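At the reactant end of the path, before any bond has started to change, the molecule is `[BH3-][O+]=CC(C)(C)c1ccco1`, and the step as a whole is drawn as `CC(C)(c1ccco1)[CH:8]=[O+:7][BH3-:5]>>CC(C)(c1ccco1)[CH2:8][O:7][BH2:5]`. The step drawn here, read from left to right, is a hydride shift from boron to carbon in the Lewis adduct of a borane and a carbonyl compound.

The carbonyl compound in this adduct is an aldehyde, and its carbonyl carbon is C8. Three neighbours surround C8 as drawn: one hydrogen atom, O7 through a double bond, and a quaternary carbon. That quaternary carbon bears two methyl groups and a furan ring, attached through the ring carbon next to the ring oxygen. The furan is a five-membered ring with one oxygen atom, and it is drawn alike on both sides of the arrow. O7, the carbonyl oxygen, is also bonded to boron, B5. The drawing places a formal positive charge on O7 and a formal negative charge on B5. Boron carries three hydrogen atoms in the reactant, and one of these, H5, is the atom that moves. The other two stay on B5 throughout.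

Reading the two sides against each other gives the changes. One bond forms and one breaks: H5-C8 forms, joining the carbonyl carbon to the hydrogen that comes from boron, and B5-H5 breaks. C8-O7 drops to a single bond. B5-O7 is drawn as a single bond on both sides. H5 starts on B5 and ends on C8, and both of these atoms are bonded to O7, so the hydrogen crosses from one end of the chain B5, O7, C8 to the other within a single molecule. No second molecule enters the step.

The product is `[BH2:5][O:7][CH2:8]C(C)(C)c1ccco1`, an alkoxyborane. Its C8 is a methylene group, holding the former H5, its original hydrogen, O7 and the quaternary carbon. Its B5 holds two hydrogen atoms and O7. No atom of the product is drawn with a formal charge. No bond of the two methyl groups or of the furan ring is drawn differently from the reactant.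

Counted from the minimum at the reactant end of the path, the energies are electronic, at B3LYP-D3(BJ)/def2-SVP in the gas phase; how far a bond has come is measured by the share made of its change in Wiberg bond order from end to end of the path. This step's barrier is 15.0 kcal/mol and its reaction energy -37.9 kcal/mol. The saddle point has H5-C8 at 2.08 Å (bond order 0.06) and B5-H5 at 1.24 Å (bond order 0.87). On the mean the two forming and breaking bonds have come 7% of their way at the saddle point; the 238 steps of its class computed alike show a median of 9%, eight of ten between 5% and 13%: this step lies inside that span. Halved at the median of their reaction energies, -37.7 kcal/mol, these steps show a median of 11% at the saddle points of the more downhill half and of 8% in the other half: 3 points apart, the more downhill half the further along, but step by step the tie is weak (a correlation of -0.25 between reaction energy and progress; short of -0.50): in this class the two halves do not part clearly; this step is of the more downhill half. Three classes computed alike, in the order of their median reaction energies, each with that median and with the median of how far the bonds have come at its saddle points: this step's own class, 238 steps: -37.7 kcal/mol, 9%; 221 steps of the kind a [3,3]-sigmatropic rearrangement of an allylic imidate to an amide (the Overman type): -20.4 kcal/mol, 44%; 35 steps of the kind a [2+2] cycloreversion of a cyclobutanone to a ketene and an alkene: +22.7 kcal/mol, 52%. A next step of this step's class has 4 points to allow for around the class's median: eight of ten or more of its steps keep within that.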